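On seeing the two structures, the forecaster thought of a dipole meeting a triple bond, with a ring expected to close in a single kinetic event. The drawn structures set the frame. Partner A is `COc1ccc([CH:5]=[N+:4]=[N-:9])cc1`, which bears N4, C5 and N9, and partner B is `[CH:3]#[C:2]Cl`, which bears C2 and C3. In the product C5 is joined to C3 and N9 is joined to C2, so two new bonds form and the product holds a five-membered ring. The methoxy group sits on the aryl ring opposite the carbon that carries C5, and the chlorine stands on C2.

How would the two ends of the dipole behave? The forecaster reasoned that the methoxy-bearing aryl group would push electron density toward C5. It reasoned that the chlorine would polarise the triple bond and that C3 would be the site open to attack. The forecaster concluded that the C5-C3 contact should be the tighter one at the saddle point, while the N9-C2 contact was expected to stay longer. The forecaster also thought that losing the link between the diazo unit and the aryl ring would keep the carbon-carbon distance from becoming too short.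

How high would the climb be, and where on the way would its top lie? The forecaster argued that the pairing of the two reactants should ease the reaction, while the bending of the linear alkyne was expected to add some cost. To the forecaster, both new bonds should still be long at the top, and the geometry was expected to stand closer to the starting pair than to the ring.

Now the geometry of the optimised saddle point, where the reacting atoms form a ring of five. Its character as a saddle point is marked by a single imaginary frequency of 464i cm-1. The carbon-carbon contact comes out as C5-C3 measuring 2.28 Å at the transition state, against C5-C3 measuring 1.50 Å at the product end of the path. On this distance, the blind forecast of 2.20 Å for C5-C3 at the transition state came out 0.08 Å too short, which counts as a hit.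

The other contact joins nitrogen to the chlorine-bearing carbon. The calculation finds N9-C2 measuring 2.33 Å, and N9-C2 measuring 1.43 Å at the product end of the path. The blind forecast of 2.55 Å for N9-C2 at the transition state came out 0.22 Å too long.

How far have the bonds themselves come? A convention is needed for that question: by bond order is meant the Wiberg bond order in the IAO basis, by charge the IAO charge, at B3LYP-D3(BJ)/def2-SVP. In these terms C5-C3 has made 27% of its change in bond order at the transition state, and N9-C2 has made 22% of its change in bond order. Within partner B the triple bond shows a bond order of 2.54 for C3-C2. The motion along the imaginary mode is shared between the two contacts: of the stretching of the two forming bonds in the imaginary mode, C5-C3 makes up 54%. For the pair as a whole, the two forming bonds have made 24% of their change in bond order on average at the transition state. Regarding the place of the saddle point on the path, the blind forecast that the transition state would be early holds: the saddle point is early.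

Does charge pass between the two molecules on the way up? By the computed charges, partner A has given up 0.13 e of charge at the transition state.

What remains is the energy. Its convention comes here: the level is ωB97M-V/def2-TZVP//B3LYP-D3(BJ)/def2-SVP in the gas phase and the energies are given in electronic energy, unless something else is named; a barrier is counted from the complex of the two partners. The ring closure ends with a reaction energy in electronic energy between the minima at the two ends of the path at ωB97M-V/def2-TZVP//B3LYP-D3(BJ)/def2-SVP in the gas phase that comes to -56.0 kcal/mol. What each molecule pays to reach its shape at the top has been worked out separately, and the 14.9 kcal/mol of electronic energy to distort partner A, the 10.4 kcal/mol of electronic energy to distort partner B and the electronic interaction energy of -13.0 kcal/mol between them add up to the barrier of 12.3 kcal/mol in electronic energy above the separated molecules at B3LYP-D3(BJ)/def2-SVP in the gas phase. Counted from the complex, the climb comes out as a barrier of 18.5 kcal/mol in electronic energy above the complex of the two partners at ωB97M-V/def2-TZVP//B3LYP-D3(BJ)/def2-SVP in the gas phase. For this height, the blind forecast of 15.0 kcal/mol for the barrier in electronic energy above the complex of the two partners at ωB97M-V/def2-TZVP//B3LYP-D3(BJ)/def2-SVP in the gas phase came out 3.5 kcal/mol too low.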